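In `Br[c:9]1[cH:8][cH:2]o[cH:7]1.C1CC[C:6](=[S:5])CC1>>Br[C:9]1=[CH:8][C@H:2]2O[C@@H:7]1[S:5][C:6]21CCCCC1` the bonds to make are C2-C6 and C7-S5, and C6-S5 has to give up its double bond. As drawn, from left to right, this step is a hetero-Diels-Alder reaction of a diene with a thiocarbonyl compound. The left side holds two molecules. One is a bromofuran, a five-membered ring of four carbons and one oxygen. Its bromine sits on C9. C2 and C7 are the two ring carbons bonded to the oxygen, each with one hydrogen, and C7 is the direct neighbour of C9. C8, also with one hydrogen, links C9 to C2. The other molecule is cyclohexanethione, a six-membered carbon ring with a sulfur double-bonded to one ring carbon. That carbon is C6, flanked by two methylene groups, and S5 is bonded to nothing else. The right side holds a single molecule. C2-C8 and C9-C7 each drop to a single bond, and C8-C9 rises to a double bond, which leaves the bromine on an alkene carbon. The product has a new six-membered ring of five carbons and one sulfur, the oxygen bridges that ring, and the cyclohexane ring shares one carbon with it. The comparison is of electronic energies in the gas phase; a reaction energy is the difference between the separate, relaxed molecules of the two sides; the geometries come from B3LYP-D3(BJ)/def2-SVP and stay the same at both levels. The reaction energy of this step is -12.2 kcal/mol at B3LYP-D3(BJ)/def2-SVP, -7.8 kcal/mol at B3LYP-D3(BJ)/def2-TZVP, a shift of +4.4 kcal/mol. In this class, with 160 steps counted, the shift has its median at +5.4 kcal/mol; +4.4 kcal/mol to +6.3 kcal/mol holds eight of ten; this step is among those counted and lies at the lower end of that span. On a further step of the class, the estimate of the reaction energy at B3LYP-D3(BJ)/def2-TZVP is the value at B3LYP-D3(BJ)/def2-SVP plus 5.4 kcal/mol; 1.0 kcal/mol is the margin (how far that span reaches from its median); it is the shift's spread that the margin measures: how near either level comes to the true value is another matter. This step by the rule: -12.2 kcal/mol plus 5.4 kcal/mol comes to -6.8 kcal/mol, against -7.8 kcal/mol at B3LYP-D3(BJ)/def2-TZVP, 1.0 kcal/mol away, inside the margin; without the median shift the two values lie 4.4 kcal/mol apart. On the same geometries the more reliable ωB97M-V/def2-TZVP gives this step a reaction energy of -15.4 kcal/mol.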